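When someone quotes "the barrier" of a step like this one, how many different numbers could they mean?

Let us begin with the drawing: `C[C:7](=[O:4])[N:3](c1ccccc1Cl)[SiH3:2]>>C/[C:7]([O:4][SiH3:2])=[N:3]\c1ccccc1Cl`. On the left, N3 carries three groups: the silyl group through Si2, a phenyl ring with a chlorine ortho to nitrogen, and the carbonyl carbon C7. C7 bears a methyl group and a double bond to O4. On the right, Si2 is bonded to O4, and N3 keeps its ring and has a double bond to C7. So Si2-N3 breaks and Si2-O4 forms. N3-C7 rises to a double bond, and C7-O4 drops to a single bond.

The step drawn here, read from left to right, is a 1,3-shift of a silyl group from nitrogen to oxygen.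

What would one expect from these structures alone? The forecaster pictured silicon bound to both nitrogen and oxygen on the way across. It reasoned that silicon would tolerate this arrangement well. The forecaster expected a real barrier all the same. For the energy of the whole step, the forecaster reasoned that a silicon-oxygen bond would be stronger than a silicon-nitrogen bond. It also thought that the ortho chlorine would push against the silyl group in the reactant. Moving silicon onto oxygen should relieve that push. The forecaster concluded that the right side would lie below the left.

Now we need a convention for the count. Unless something else is named, an energy here is an electronic energy at ωB97M-V/def2-TZVP on geometries from B3LYP-D3(BJ)/def2-SVP in the gas phase, and a barrier is counted from the reactant at its lowest located minimum.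

The calculation gives a barrier of 11.1 kcal/mol in electronic energy above the reactant at its lowest located minimum at ωB97M-V/def2-TZVP//B3LYP-D3(BJ)/def2-SVP in the gas phase. The blind forecast of 25.0 kcal/mol for the barrier in electronic energy above the reactant at its lowest located minimum at ωB97M-V/def2-TZVP//B3LYP-D3(BJ)/def2-SVP in the gas phase was 13.9 kcal/mol too high.

From where, then, do we count? This step involves one molecule, and its path begins at a minimum of its own. Counting from that point brings a barrier of 11.1 kcal/mol in electronic energy above the minimum at the reactant end of the path at ωB97M-V/def2-TZVP//B3LYP-D3(BJ)/def2-SVP in the gas phase.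

Next, take the method behind the energy. Keeping the structures of the saddle point and of the minima on both sides as B3LYP-D3(BJ)/def2-SVP gave them, the barrier in electronic energy above the reactant at its lowest located minimum in the gas phase is 13.5 kcal/mol at B3LYP-D3(BJ)/def2-SVP, 12.4 kcal/mol at B3LYP-D3(BJ)/def2-TZVP, 14.7 kcal/mol at M06-2X/6-311+G(d,p), 10.2 kcal/mol at PBE0-D3(BJ)/def2-TZVP and 11.1 kcal/mol at ωB97M-V/def2-TZVP.

Let us compare each of these with the level that supplied the geometries. For the first comparison, going from B3LYP-D3(BJ)/def2-SVP to B3LYP-D3(BJ)/def2-TZVP//B3LYP-D3(BJ)/def2-SVP, in electronic energy in the gas phase, lowers the barrier, counted from the reactant at its lowest located minimum, by 1.1 kcal/mol. Against that same reference, going from B3LYP-D3(BJ)/def2-SVP to M06-2X/6-311+G(d,p)//B3LYP-D3(BJ)/def2-SVP, in electronic energy in the gas phase, raises the barrier, counted from the reactant at its lowest located minimum, by 1.2 kcal/mol. The third comparison runs this way: going from B3LYP-D3(BJ)/def2-SVP to PBE0-D3(BJ)/def2-TZVP//B3LYP-D3(BJ)/def2-SVP, in electronic energy in the gas phase, lowers the barrier, counted from the reactant at its lowest located minimum, by 3.3 kcal/mol.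

Where does the step lead?

The path closes with a 3.3 kcal/mol reaction energy in electronic energy between the minima at the two ends of the path at B3LYP-D3(BJ)/def2-SVP in the gas phase.

It also shows a 1.2 kcal/mol reaction energy in electronic energy between the minima at the two ends of the path at ωB97M-V/def2-TZVP//B3LYP-D3(BJ)/def2-SVP in the gas phase.

The two sides have a 1.2 kcal/mol reaction energy in electronic energy between the separate, relaxed molecules of the two sides at ωB97M-V/def2-TZVP//B3LYP-D3(BJ)/def2-SVP in the gas phase.

The blind forecast of -6.0 kcal/mol for the reaction energy in electronic energy between the separate, relaxed molecules of the two sides at ωB97M-V/def2-TZVP//B3LYP-D3(BJ)/def2-SVP in the gas phase was 7.2 kcal/mol too low.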